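`CO[C:6](OC)=[C:8]=O.C[C:4]#[CH:7]>>CO[C:6]1(OC)[C:8](=O)[CH:7]=[C:4]1C`

`N#CC[C:6](CC#N)=[C:8]=O.C[C:4]#[CH:7]>>C[C:4]1=[CH:7][C:8](=O)[C:6]1(CC#N)CC#N`

One class holds both reactions shown: taken from left to right as drawn, either one is a [2+2] cycloaddition of a ketene with an alkyne to a cyclobutenone.

The single change between the two structures lies on C6 of the ketene: the methoxy member carries two methoxy groups there, the cyanomethyl member two cyanomethyl groups. On the left-hand side of each reaction stand two separate molecules: the ketene, with C6 doubly bonded to C8 and C8 doubly bonded to oxygen, and the alkyne, with C4 triply bonded to the terminal carbon C7. On the right-hand side stands one molecule, a cyclobutenone, whose four-membered ring runs from C6 through C8 and C7 to C4 and back to C6, with the carbonyl group at C8. The right-hand side has two bonds that the left-hand side lacks: C6-C4 and C8-C7, each a new bond between a ketene carbon and an alkyne carbon. C6-C8 drops to a single bond, and C7-C4 drops to a double bond. The changed group stands on C6 on both sides, directly on an atom whose bonds change. The atom bonded to C6 is oxygen in the methoxy member and a methylene carbon in the cyanomethyl member; the methyl carbon of the one and the cyano group of the other stand further off.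

For both members the reaction energy is taken between the separate, relaxed molecules of the two sides, right-hand side less left-hand side; structures are not part of the comparison: reactants and products are the gas-phase ones in both media; lower means further towards the negative; at 1.0 kcal/mol or less apart, two reaction energies are too close to call; the four reaction energies are electronic energies, computed at B3LYP-D3(BJ)/def2-SVP.

The methoxy member's reaction energy in the gas phase amounts to -61.2 kcal/mol, the cyanomethyl member's to -50.2 kcal/mol: the methoxy member is lower in reaction energy by 11.0 kcal/mol.

Taken in a conductor-like polarizable continuum model of acetonitrile, the reaction energy is -61.0 kcal/mol in the methoxy member's case and -49.2 kcal/mol in the cyanomethyl member's, so that the methoxy member lies 11.8 kcal/mol lower.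

Subtracting the methoxy member's reaction energy from the cyanomethyl member's gives the energy of a formal exchange: the cyanomethyl member's reaction forwards, the methoxy member's backwards.

Between the gas phase and the conductor-like model of acetonitrile the shifts in reaction energy are +0.2 kcal/mol for the methoxy member, +1.0 kcal/mol for the cyanomethyl member; the difference was +11.0 kcal/mol and becomes +11.8 kcal/mol: a change of 0.8 kcal/mol.

From 55 reactions of this class 63 pairs were formed and counted: this change of medium shifts a reaction energy by 0.8 kcal/mol and the difference within a pair by 0.6 kcal/mol, median sizes; in eight pairs out of ten the difference changes by at most 1.8 kcal/mol; ranking is possible in the gas phase for 57 pairs: in the conductor-like model of acetonitrile the ranking comes out the same in 54, opposite in none, too close to call in 3; this pair is part of that count.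

In the case of one more pair from this class, carry the difference in the gas phase over unchanged; eight times out of ten the difference in the conductor-like model of acetonitrile lies within 1.8 kcal/mol of that; the lower member stays the lower in 54 of 57 pairs that can be ranked; one reaction energy alone shifts by 0.8 kcal/mol in the median, more than the 0.6 kcal/mol of a difference but short of double; the counts compare one setting with the other and give no verdict on the continuum model.

For this pair the rule is off by 0.8 kcal/mol, a miss within the 1.8 kcal/mol that covers eight pairs in ten; the ranking is the same both times: the methoxy member lies lower in the gas phase and in the conductor-like model of acetonitrile.

How often such an estimate holds was counted on some computed cases of the class; for further cases it may hold less often.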